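`O=[N+]([O-])c1ccc(/[N:8]=[CH:1]/[CH:6]=[N+:9]=[N-:5])cc1`

N8-N5 is the one bond to make in `O=[N+]([O-])c1ccc(/[N:8]=[CH:1]/[CH:6]=[N+:9]=[N-:5])cc1>>O=[N+]([O-])c1ccc(-[n:8]2[n:5][n:9][cH:6][cH:1]2)cc1`, and no bond is drawn as breaking outright.

As drawn, from left to right, this step is a ring closure of an alpha-diazoimine to a 1,2,3-triazole.

Notes on the reactant, walking along its chain: N8 carries the para-nitrophenyl group and is double-bonded to C1. C1 bears one hydrogen and has a single bond to C6, which also bears one hydrogen. C6 is double-bonded to N9, and N9 is double-bonded to the terminal atom N5. The formal plus charge of the diazo unit stands on N9, the formal minus charge on N5. The reacting chain has five atoms, with N8 at one end and N5 at the other.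

Joining those two ends closes a five-membered ring: N8-N5 forms. N8-C1 and C6-N9 drop to single bonds, and C1-C6 rises to a double bond. In the product, N8 now bears three single bonds, to the para-nitrophenyl group, C1 and N5. N5 now stands in the ring between N8 and N9, and the formal charges of the diazo unit are gone.

The two barriers are taken from the minimum at the reactant end of the path; one level serves throughout, B3LYP-D3(BJ)/def2-SVP in the gas phase, for geometries and harmonic frequencies too; in this class one molecule passes through the saddle point. Vibrations keep half a quantum each even at absolute zero: the zero-point energy; its change on the way to the saddle point goes into the barrier. A correction of -0.1 kcal/mol leads from this step's barrier of 7.8 kcal/mol in electronic energy to 7.7 kcal/mol with zero-point energy. Counted over 38 of the class's steps, the correction has a median of -0.2 kcal/mol; the middle four fifths reach from -0.3 kcal/mol to -0.1 kcal/mol; the step told here lies at the upper end of that range. For a further step of the class: its electronic barrier less 0.2 kcal/mol, margin 0.1 kcal/mol: enough in at least four of five counted steps. Applied here the rule yields 7.6 kcal/mol, the calculation 7.7 kcal/mol; that leaves 0.1 kcal/mol, which is inside the margin.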